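`C[NH:1][C:4](C)(C)[C:5](N)=[O:8]`

Which bonds have to be made and broken among N1, C4, C5 and O8 in `C[NH:1][C:4](C)(C)[C:5](N)=[O:8]>>C[NH:1][C@:5]1(N)[O:8][C:4]1(C)C`? A carbon-nitrogen bond forms, a carbon-oxygen bond forms, a carbon-nitrogen bond breaks and a carbon-oxygen double bond becomes a single bond: this pattern the step shares with the other members of its class, steps that start from one molecule, all from two public data sets, all recomputed alike. Membership goes by the changing bonds and by which of them share an atom, not by what else the molecule bears; the largest member has 9 non-hydrogen atoms.

What do you have at the start? You have one open-chain molecule, an amide. Look at C4 in it: this carbon carries two methyl groups, the nitrogen N1 and the carbonyl carbon C5, and it has no hydrogen. N1 is a secondary amine nitrogen, with one methyl group and one hydrogen. C5 carries the doubly bonded oxygen O8 and an unlabelled amino group. Now follow the nitrogen. Where does N1 end up? C4-N1 breaks and N1-C5 forms, which places N1 on the neighbouring carbon. And where does the oxygen end up? C4-O8 forms, and C5-O8 drops to a single bond. What do you get? You get an epoxide, with a new three-membered ring of C4, C5 and O8. C5 now has four single bonds, to O8, C4, N1 and the amino nitrogen, and the drawing gives it as a stereocentre in one of its two mirror forms. C4 now carries O8 in place of N1. Count the atoms on both sides and you will find the same set, so the product is an isomer of the reactant.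

Both barriers are electronic energies in the gas phase, counted from the minimum at the reactant end of the path, on geometries from B3LYP-D3(BJ)/def2-SVP. Between M06-2X/def2-TZVP and ωB97M-V/def2-TZVP this step's barrier moves by -2.4 kcal/mol: from 80.9 kcal/mol to 78.5 kcal/mol. For that change the class's median is -0.6 kcal/mol over 109 steps computed alike; eight of ten lie between -2.4 kcal/mol and +0.5 kcal/mol; this step lies at the lower edge of that span. The class's median move, -0.6 kcal/mol, is smaller than the allowance, so it is the allowance that counts; for a next step computed alike expect the barrier at ωB97M-V/def2-TZVP within 1.8 kcal/mol of its barrier at M06-2X/def2-TZVP plus the class's median: the sum lay that near in eight of ten or more of the steps counted. This step's own barriers, 80.9 kcal/mol at M06-2X/def2-TZVP and 78.5 kcal/mol at ωB97M-V/def2-TZVP, differ by 2.4 kcal/mol; the class's median added gives a sum of 80.3 kcal/mol, 1.8 kcal/mol away: within the allowance. The 109 steps counted include this step.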